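`CC(C)[C:8]#[N+:3][O-:6].C/[CH:4]=[CH:9]/Cl`

Two bonds have to be made: C8-C4 forms and O6-C9 forms. No bond of the drawn structures breaks outright. C8-N3, drawn triple in the first molecule, is drawn double in the product, and C4-C9 drops to a single bond.

Who brings which atoms? The chain C8, N3, O6 belongs to `CC(C)[C:8]#[N+:3][O-:6]`, where C8 carries the isopropyl group, N3 a formal positive charge and O6 a formal negative one. C4 and C9 are the two alkene carbons of `C/[CH:4]=[CH:9]/Cl`; C4 bears the methyl group and C9 the chlorine.

What comes out? Joining the carbon end of the chain to C4 and the oxygen end to C9 gives `CC(C)[C:8]1=[N:3][O:6][C@@H:9](Cl)[C@@H:4]1C`, so a ring closes, the formal charges are gone, and chlorine stands on the carbon next to oxygen.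

What does the saddle point look like? There the reacting atoms form a ring of five atoms. Its geometry, like those of the minima on both sides, was optimised at B3LYP-D3(BJ)/def2-SVP in the gas phase; each other level of theory is a single point on these structures.

How high is the barrier, and what do the other levels of theory make of the very same structures? A convention is needed before any energy: barriers are counted from the separated molecules; unless something else is named they are given in electronic energy, in the gas phase, at B3LYP-D3(BJ)/def2-SVP.

Now the barriers, level by level: keeping the structures of the saddle point and of the minima on both sides as B3LYP-D3(BJ)/def2-SVP gave them, the barrier in electronic energy above the separated molecules in the gas phase is 10.6 kcal/mol at B3LYP-D3(BJ)/def2-SVP, 14.8 kcal/mol at M06-2X/6-31G(d) and 18.3 kcal/mol at M06-2X/def2-TZVP.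

How much energy does closing the ring set free? At the geometry's own level the calculation finds a reaction energy in electronic energy between the separate, relaxed molecules of the two sides at B3LYP-D3(BJ)/def2-SVP in the gas phase that comes to -45.3 kcal/mol. The single points yield a reaction energy in electronic energy between the separate, relaxed molecules of the two sides at M06-2X/6-31G(d)//B3LYP-D3(BJ)/def2-SVP in the gas phase that comes to -54.3 kcal/mol and a reaction energy in electronic energy between the separate, relaxed molecules of the two sides at M06-2X/def2-TZVP//B3LYP-D3(BJ)/def2-SVP in the gas phase that comes to -47.1 kcal/mol.

What remains is the shift of the barrier against the geometry's own level. For the first of the two single-point levels, in electronic energy in the gas phase, the change from B3LYP-D3(BJ)/def2-SVP to M06-2X/6-31G(d)//B3LYP-D3(BJ)/def2-SVP raises the barrier, counted from the separated molecules, by 4.2 kcal/mol. For the second, in electronic energy in the gas phase, the change from B3LYP-D3(BJ)/def2-SVP to M06-2X/def2-TZVP//B3LYP-D3(BJ)/def2-SVP raises the barrier, counted from the separated molecules, by 7.7 kcal/mol.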